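`CC(C)[C@@H:2]([CH2:3][CH:6]=[CH2:5])[CH:4]=[CH2:9]>>CC(C)/[CH:2]=[CH:4]/[CH2:9][CH2:5][CH:6]=[CH2:3]`

`C[Si](C)(C)[C@H:2]([CH2:3][CH:6]=[CH2:5])[CH:4]=[CH2:9]>>C[Si](C)(C)/[CH:2]=[CH:4]/[CH2:9][CH2:5][CH:6]=[CH2:3]`

One class holds both reactions shown: taken from left to right as drawn, either one is a Cope rearrangement.

The single change between the two structures is the group on C2: an isopropyl group in the isopropyl member, a trimethylsilyl group in the trimethylsilyl member. The account of the other atoms is the same for both. On the left-hand side stands one open-chain molecule in which C2 is a stereocentre carrying a hydrogen, the changed group, a vinyl unit of C4 and C9, and an allyl unit of C3, C6 and C5. On the right-hand side stands again one open-chain molecule, with the carbon chain C2, C4, C9, C5, C6, C3. The right-hand side has a new single bond, C5-C9, that the left-hand side lacks, and C3-C2 is gone. C2-C4 rises to a double bond, and so does C6-C3, while C4-C9 and C5-C6 each drop to a single bond. The double bond C2-C4 is drawn trans, and C2 is no longer a stereocentre. The changed group sits directly on C2 on both sides, on an atom whose bonds change: at one end of the breaking bond C3-C2 on the left-hand side, and at one end of the double bond C2-C4 on the right-hand side.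

The same structures, optimised at B3LYP-D3(BJ)/def2-SVP, are used for both kinds of energy, and the harmonic frequencies come from that level; for both members the reaction energy is taken between the reactant and the product, each at its lowest located minimum, right-hand side less left-hand side; which member has the lower, that is the more negative, reaction energy is said only for differences above 1.0 kcal/mol; neither the level nor the medium changes: each number is a reaction energy at B3LYP-D3(BJ)/def2-SVP in the gas phase; the conditions behind a free energy are an ideal gas at 1 atm for each molecule, and 298.15 K. In electronic energy the isopropyl member shows a reaction energy of -2.7 kcal/mol, the trimethylsilyl member one of -1.7 kcal/mol; the two differ by 1.0 kcal/mol: too close to call. The isopropyl member has a reaction energy of -4.0 kcal/mol in free energy, the trimethylsilyl member one of -1.8 kcal/mol; the isopropyl member's reaction energy is the lower of the two, by 2.2 kcal/mol. The difference, the trimethylsilyl member's reaction energy less the isopropyl member's, is itself a reaction energy: that of a formal exchange, the trimethylsilyl member's reaction run forwards and the isopropyl member's run backwards. The step from electronic energy to free energy changes the reaction energy of the isopropyl member by -1.3 kcal/mol and that of the trimethylsilyl member by -0.1 kcal/mol; the difference was +1.0 kcal/mol and becomes +2.2 kcal/mol: a change of 1.2 kcal/mol. From 172 reactions of this class 218 pairs were formed and counted: a pair's difference changes by a median of 0.7 kcal/mol, against 0.6 kcal/mol for a reaction energy alone, both as sizes; in eight pairs out of ten the change is 1.1 kcal/mol or less; for the 157 pairs that can be ranked in electronic energy, the ranking in free energy is the same in 135, reversed in none and too close to call in 22; this pair is one of the pairs counted for the class. On a further pair from this class, the difference in free energy can be put equal to the one in electronic energy, a rule that is off by 1.1 kcal/mol or less eight times out of ten; the ranking is kept in 135 of 157 ranked pairs; single reaction energies are shifted no more than differences in this class: 0.6 kcal/mol against 0.7 kcal/mol in the median; whether the harmonic treatment is right in itself, these counts do not say. This pair's own difference changes by 1.2 kcal/mol between the two settings, outside the rule's 1.1 kcal/mol; in electronic energy no lower member can be named, while in free energy the isopropyl member lies lower.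

How often such an estimate holds was counted on some computed cases of the class; for further cases it may hold less often.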